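Start with what is drawn: `COC(=O)[CH2:2][C:7](C)(C)[N+:3](C)(C)[O-:6]>>COC(=O)[CH:2]=[C:7](C)C.C[N:3](C)[OH:6]`. C7 carries two methyl groups and N3, and N3 carries the formal positive charge, two methyl groups of its own and O6 with its formal negative charge. The neighbouring atom C2 carries the ester group and H2. As drawn, from left to right, this step is a Cope elimination. The structures on the two sides show what has to change: H2-O6 forms, H2-C2 breaks, C7-N3 breaks, and C2-C7 rises to a double bond.

What, then, has to be known before anyone quotes a barrier for this step? How high does the saddle point stand? Does that height stay the same from one kind of energy to the next? And from which minimum does the count begin? What follows is electronic energy at ωB97M-V/def2-TZVP on geometries from B3LYP-D3(BJ)/def2-SVP in the gas phase, with each barrier counted from the reactant at its lowest located minimum, wherever nothing else is named. The saddle point stands at a barrier of 14.8 kcal/mol above the reactant at its lowest located minimum, in electronic energy at ωB97M-V/def2-TZVP//B3LYP-D3(BJ)/def2-SVP in the gas phase.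

A sceptic asks next what the vibrations do to that number. Zero-point energy comes first, with a barrier of 11.4 kcal/mol above the reactant at its lowest located minimum, in electronic energy with zero-point energy at ωB97M-V/def2-TZVP//B3LYP-D3(BJ)/def2-SVP in the gas phase. The level of the geometries offers its own measure: the barrier, counted from the reactant at its lowest located minimum, falls by 3.4 kcal/mol when electronic energy with zero-point energy takes the place of electronic energy at B3LYP-D3(BJ)/def2-SVP in the gas phase. Enthalpy is the next kind to check, and the calculation has a barrier of 11.3 kcal/mol above the reactant at its lowest located minimum, in enthalpy at ωB97M-V/def2-TZVP//B3LYP-D3(BJ)/def2-SVP in the gas phase. What about free energy? Here the saddle point comes with a barrier of 11.2 kcal/mol above the reactant at its lowest located minimum, in free energy (harmonic, 1 atm) at ωB97M-V/def2-TZVP//B3LYP-D3(BJ)/def2-SVP in the gas phase. The same comparison at the level of the geometries runs this way: the barrier, counted from the reactant at its lowest located minimum, falls by 3.6 kcal/mol when free energy (harmonic, 1 atm) takes the place of electronic energy at B3LYP-D3(BJ)/def2-SVP in the gas phase.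

The treatment of low modes after Grimme gives each vibration an entropy between that of a harmonic oscillator and that of a free rotor, the softer the vibration the closer to the rotor, while zero-point energy and enthalpy stay harmonic. With that treatment the step has a barrier of 11.3 kcal/mol above the reactant at its lowest located minimum, in free energy (low modes after Grimme, 1 atm) at ωB97M-V/def2-TZVP//B3LYP-D3(BJ)/def2-SVP in the gas phase. Does the standard state matter? The two answers are a barrier of 11.2 kcal/mol above the reactant at its lowest located minimum, in free energy (harmonic, 1 M) at ωB97M-V/def2-TZVP//B3LYP-D3(BJ)/def2-SVP in the gas phase and a barrier of 11.3 kcal/mol above the reactant at its lowest located minimum, in free energy (low modes after Grimme, 1 M) at ωB97M-V/def2-TZVP//B3LYP-D3(BJ)/def2-SVP in the gas phase.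

One question remains about the count itself: where does it start? Every number so far starts from the reactant at its lowest located minimum. The path has a minimum of its own at its reactant end, and from there the calculation has a barrier of 13.0 kcal/mol above the minimum at the reactant end of the path, in electronic energy at ωB97M-V/def2-TZVP//B3LYP-D3(BJ)/def2-SVP in the gas phase.

Where does the step lead? The path ends with a reaction energy that comes to -5.1 kcal/mol between the minima at the two ends of the path, in electronic energy at ωB97M-V/def2-TZVP//B3LYP-D3(BJ)/def2-SVP in the gas phase. It also shows a reaction energy that comes to -9.3 kcal/mol between the minima at the two ends of the path, in electronic energy at B3LYP-D3(BJ)/def2-SVP in the gas phase.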